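Which bonds have to be made and broken in `CO[C:5]1=[C:9](C)[N:6](C)[C:10](=[O:1])[C:8]1=[O:4]>>CO[C:5](/[C:9](C)=[N:6]/C)=[C:8]=[O:4].[C-:10]#[O+:1]`? Two bonds break, N6-C10 and C10-C8, and no new bond forms between atoms that were apart. On the left stands `COC1=C(C)N(C)C(=O)C1=O`; on the right stand `C/N=C(\C)C(=C=O)OC` and `[C-]#[O+]`. The step drawn here, read from left to right, is a loss of carbon monoxide from a pyrrole-2,3-dione to an imidoylketene.

What is the starting molecule? You have a five-membered ring of C5, C9, N6, C10 and C8, with a double bond between C5 and C9. Go round it and you find N6 joined to C9 and C10, C10 joined to C8, and C8 joined to C5.

What sits on those atoms? C5 bears a methoxy group. C9, its neighbour, bears a methyl group, and N6 bears another methyl group. C10 carries the carbonyl oxygen O1 and C8 carries the carbonyl oxygen O4, and these two carbonyl carbons are bonded directly to each other. That direct link is C10-C8, one of the two bonds that break. No atom of the ring bears a hydrogen.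

Now take C10. On the left it is bonded to N6, C8 and O1. On the right O1 is its sole partner: C10 and O1 leave as carbon monoxide, and C10-O1 rises to a triple bond. One molecule goes in and two come out.

What becomes of the atoms that stay? The four ring atoms C5, C9, N6 and C8 remain one chain, with N6 at one end and C8 at the other. Walk along that chain in the ring, from N6 to O4: a single bond to C9, a double bond to C5, a single bond to C8, a double bond to O4. Walk the same way in the open product: a double bond to C9, a single bond to C5, a double bond to C8, a double bond to O4. N6-C9 rises to a double bond, and this is the imine of the product, with one methyl group on N6 and the other on C9. C5-C9 drops to a single bond. C8-C5 rises to a double bond. C8-O4 is drawn as a double bond on both sides of the arrow, and C5, C8 and O4 make up the ketene unit. The methoxy group stays on C5, which now stands between C8 and the imine carbon C9.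

How far a bond has come means the share that it has made of its change in Wiberg bond order between the path's two ends; energies are electronic, at B3LYP-D3(BJ)/def2-SVP, in the gas phase, counted from the minimum at the reactant end of the path. This step's barrier is 52.7 kcal/mol and its reaction energy +46.1 kcal/mol. The saddle point has N6-C10 at 2.16 Å (bond order 0.28) and C10-C8 at 2.38 Å (bond order 0.18). 79%: so far, on the mean, the two breaking bonds have come at the saddle point; over 49 steps of the class, computed alike, the median is 75%, and the middle eight tenths run from 71% to 78%: this step lies at the upper edge of that span, within a point of its end. Up to a reaction energy of +39.7 kcal/mol, their median, these steps make up the less uphill half, with saddle points at a median of 73%; the other half at 75%: in this class the bonds have come less far at the saddle points of the less uphill steps; this step is of the more uphill half. Three classes, computed alike and ordered by their median reaction energies, each with that median and, behind it, the median of how far the bonds have come at its saddle points: 1,461 steps of the kind a 1,3-dipolar cycloaddition of a nitrile oxide to an alkene: -34.6 kcal/mol, 26%; 43 steps of the kind a retro-Diels-Alder loss of an alkene from a bicyclooctadiene to an arene: -10.3 kcal/mol, 50%; this step's own class, 49 steps: +39.7 kcal/mol, 75%. A next step of this step's class has 4 points to allow for around the class's median: eight of ten or more of its steps keep within that; less far the less uphill that next step is. This step's reaction energy is better taken from ωB97M-V/def2-TZVP, which on the same geometries gives +36.9 kcal/mol. At ωB97M-V/def2-TZVP the median reaction energy for this step's class would be about +31 kcal/mol in place of +39.7 kcal/mol. At ωB97M-V/def2-TZVP the median reaction energy for the 1,3-dipolar cycloaddition of a nitrile oxide to an alkene would be about -45 kcal/mol in place of -34.6 kcal/mol.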